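`C[C@:1]1(c2cc(F)cc(F)c2)[CH:5]=[CH:3][CH2:4]1`

Which bonds between C1, C3, C4 and C5 have to be made or broken in `C[C@:1]1(c2cc(F)cc(F)c2)[CH:5]=[CH:3][CH2:4]1>>C/[C:1](c1cc(F)cc(F)c1)=[CH:5]/[CH:3]=[CH2:4]`?

As drawn, from left to right, this step is an electrocyclic ring opening of a cyclobutene.

One sigma bond is lost: C1-C4 breaks. No new pair of atoms is joined. The other three changes are changes of bond order between carbons that are already bonded. C1-C5 rises to a double bond. C3-C4 rises to a double bond. C5-C3 drops to a single bond.

What does the reactant look like around these atoms? It is a cyclobutene, a carbocycle of four atoms with one double bond in the ring. Its ring atoms, in sequence, are C1, C5, C3 and C4, and the drawn double bond joins C5 to C3. The bond that breaks is the ring bond between the two saturated carbons, C1 and C4. Each of these two carbons flanks the double bond: C1 is bonded to C5, and C4 is bonded to C3.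

What sits at the reacting atoms? C1 is the one substituted ring carbon. It bears a methyl group and a phenyl group with fluorine atoms at both meta positions, and with these and its two ring neighbours it is a stereocentre as drawn. C5 and C3 each bear one hydrogen, and C4 bears two. The methyl and aryl groups keep their bonds to C1.

What is new in the product? It is an open-chain diene, and the four-membered ring is gone. C1 now bears its methyl and aryl groups on a double bond and is no longer a stereocentre. As drawn, the methyl group and C3 are trans across C1-C5. C4 is now a terminal methylene carbon.

Counted from the reactant at its lowest located minimum; in this class one molecule passes through the saddle point; all at B3LYP-D3(BJ)/def2-SVP, geometries and harmonic frequencies too, as an ideal gas at 298.15 K and 1 atm.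

From electronic to Gibbs free energy a barrier adds three changes: zero-point energy, thermal enthalpy, and entropy times minus the temperature.

32.8 kcal/mol in electronic energy, 31.0 kcal/mol in free energy: a correction of -1.8 kcal/mol.

Over 208 counted reactions of the class: a median of -1.8 kcal/mol, -2.5 kcal/mol to -1.3 kcal/mol for four in five; here it lies inside that range.

A margin of 0.7 kcal/mol around the electronic barrier less 1.8 kcal/mol took in at least four in five of these reactions: keep it for a further reaction.

For this reaction the median correction gives 31.0 kcal/mol, the computed barrier 31.0 kcal/mol: a gap of 0.0 kcal/mol, inside the margin.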